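What is the barrier for this step, `c1c[c:7]([cH:6][c:8](c1)N1CCN([C@H]2CC[C@H](CC2)N2C(=O)[C@H](C)[C@@H](C)C2=O)CC1)C(F)(F)F.[CH3:2]>>C1N([C:8]2=CC=C[C:7]([C@@H:6]2[CH3:2])C(F)(F)F)CCN(C1)[C@H]1CC[C@H](CC1)N1C([C@H](C)[C@H](C1=O)C)=O`, and how long is the new bond at its transition state?

The forecaster thought that the methyl radical would attack a ring carbon of the aryl group and give a cyclohexadienyl radical. The forecaster judged the imide and cyclohexane portions to be remote spectators.

Now look at the drawing. C6 is the ring carbon between C8, which carries the piperazine nitrogen, and C7, which carries the trifluoromethyl group. C6-C2 forms, and C7-C6 and C8-C6 drop to single bonds in the drawn product.

In kind, the step is an attack of a small carbon radical at a carbon of a six-membered aromatic ring.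

How high should such a step be? The forecaster reasoned that attack on an unactivated ring would cost enthalpy because aromatic stabilisation would be partly lost at the saddle point. It expected the odd electron to sit on the two carbons flanking C6 and on the carbon para to it. The forecaster thought that the amino nitrogen at C8 could delocalise that electron. The trifluoromethyl group at C7 should make the ring more electron-poor, which would suit a mildly nucleophilic methyl radical. It reasoned that the incoming methyl would have to come between two substituents, and that this would partly cancel those effects. The net effect was expected to be close to neutral, or a slight increase over plain benzene. The forecaster reasoned that joining two species at one atmosphere would add an entropic penalty, partly softened by the small size of the methyl radical.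

The forecaster also reasoned that the transition state would be early, since the addition should be exothermic in enthalpy. The forming bond should therefore remain long.

Now the calculation. For everything that comes next, counting starts at the separated molecules, in gas-phase free energy (298 K, 1 atm, low modes after Grimme). OrbMol v2 (a neural network potential) gave both geometries and energies.

For the addition of the methyl radical, the calculation shows a barrier of 17.4 kcal/mol. On that height, the blind forecast of 19.5 kcal/mol for the barrier lies 2.1 kcal/mol over the calculated value. For the whole step there is a reaction energy of -6.5 kcal/mol, between the separate, relaxed molecules of the two sides. The path was traced from a single starting conformer.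

Take the ring, where the optimised structures have C7-C6 measuring 1.39 Å at the start of the path and C8-C6 measuring 1.40 Å at the path's reactant end. Next come C7-C6 measuring 1.41 Å in the transition state and C8-C6 measuring 1.43 Å in the transition structure. Then come C7-C6 measuring 1.51 Å at the product end of the path and C8-C6 measuring 1.51 Å in the path's last minimum, beside C6-C2 at 1.55 Å in the path's last minimum.

Your second question concerns the new bond, and the answer is C6-C2 measuring 2.22 Å at the saddle point. The guess of 2.27 Å for C6-C2 is 0.05 Å longer than the calculated value. The potential mimics ωB97M-V with def2-TZVPD. To match DFT on similar steps, the energy of the separated reactants was raised by four tenths of a kcal/mol.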